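The forecaster's first look fell on this: `C[c:8]1[cH:9][cH:2]c(=O)o[cH:3]1.C1CC1[C:1]#[CH:7]>>C[C:8]1=[CH:9][C@@H:2]2C(=O)O[C@H:3]1[C:1](C1CC1)=[CH:7]2`. It thought of the ring as a conjugated four-carbon diene with C2 and C3 as its ends. As drawn, from left to right, this step is a Diels-Alder reaction of a 2-pyrone with an alkyne. Partner A is `C[c:8]1[cH:9][cH:2]c(=O)o[cH:3]1`, which bears C2, C3, C8 and C9, and partner B is `[CH:7]#[C:1]C1CC1`, which bears C1 and C7.

I read the drawing before anything else. C2 is the ring carbon bonded to the carbonyl carbon. C3 is the ring carbon bonded to the ring oxygen. C8 carries the methyl group and is bonded to C3 and C9. C1 carries the cyclopropyl group. C7 carries a hydrogen. Two bonds form: C2-C7 and C3-C1. In the product C9-C8 is drawn double and C7-C1 is drawn double. The carbonyl carbon and the ring oxygen stay on as a bridge. I commit to that much.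

Now the forecaster's road to a barrier. It reasoned that the ring would resist losing its delocalisation. It thought the ring electron-poor and expected it to react with an unactivated partner only at a cost. It reasoned that the cyclopropyl group would be a mild donor through its bent bonds. It expected the linear alkyne to pay again on bending toward the new bonds. The forecaster inferred a firm figure for the barrier from these costs.

Then the two ends. It mistook C2 near the carbonyl for the electrophilic end of the ring, which is in fact C3. It likewise mistook C3 beside the oxygen for the nucleophilic end, which is in fact C2. It expected the cyclopropyl group to leave C7 the more electron-deficient alkyne carbon, which is probably mistaken, as a donor on C1 should make C7 the more electron-rich one. It judged C1 the more encumbered carbon. The forecaster concluded that C2-C7 should run ahead with a shorter distance. C3-C1 was expected to lag and stay longer. It pictured both bonds still stretched with the alkyne already bending. It expected a central transition state.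

That ends the reasoning from the drawing. I turn to the calculation and take the energy question. The level is ωB97M-V/def2-TZVP//B3LYP-D3(BJ)/def2-SVP in the gas phase and the energies are given in electronic energy, unless something else is named; a barrier is counted from the separated molecules. The calculation opens with a 19.7 kcal/mol barrier in electronic energy above the separated molecules at B3LYP-D3(BJ)/def2-SVP in the gas phase. I want to see what that climb is made of. The 19.8 kcal/mol of electronic energy to distort partner A, the 14.0 kcal/mol of electronic energy to distort partner B and the electronic interaction energy of -14.1 kcal/mol between them add up to the barrier of 19.7 kcal/mol in electronic energy above the separated molecules at B3LYP-D3(BJ)/def2-SVP in the gas phase. I set the two partners side by side. The electronic distortion energy of partner B at B3LYP-D3(BJ)/def2-SVP in the gas phase, 14.0 kcal/mol, is smaller than that of partner A, 19.8 kcal/mol. Which orbital pair stands closer? The gap from the HOMO of partner A to the LUMO of partner B at B3LYP-D3(BJ)/def2-SVP, 7.4 eV, is larger than the gap from the HOMO of partner B to the LUMO of partner A at B3LYP-D3(BJ)/def2-SVP, 5.1 eV. Now I commit to the energy I will judge by. The barrier to judge is a 23.4 kcal/mol barrier in electronic energy above the separated molecules at ωB97M-V/def2-TZVP//B3LYP-D3(BJ)/def2-SVP in the gas phase. The blind forecast of 27.0 kcal/mol for the barrier in electronic energy above the separated molecules at ωB97M-V/def2-TZVP//B3LYP-D3(BJ)/def2-SVP in the gas phase lies 3.6 kcal/mol over the calculated value. The whole step carries a reaction energy of -41.0 kcal/mol in electronic energy between the separate, relaxed molecules of the two sides at ωB97M-V/def2-TZVP//B3LYP-D3(BJ)/def2-SVP in the gas phase.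

Now the geometry of the saddle point. I take the bond between the ring and the bare alkyne carbon. The optimised structure has C2-C7 at 2.21 Å at the transition state. The forecast of 2.15 Å for C2-C7 is 0.06 Å shorter than the calculated value and counts as a hit. Then I take the bond to the carbon with the cyclopropyl group. Here the computed geometry has C3-C1 at 2.22 Å. The forecast of 2.35 Å for C3-C1 is 0.13 Å longer than the calculated value and counts as a hit. At the other end of the path stand C2-C7 at 1.53 Å at the product end of the path and C3-C1 at 1.53 Å.

One question remains, and I want bond orders for it. By bond order is meant the Wiberg bond order in the IAO basis, by charge the IAO charge, at B3LYP-D3(BJ)/def2-SVP. The saddle point has a bond order of 0.34 for C2-C7 at the transition state and a bond order of 0.33 for C3-C1. In the alkyne unit I read a bond order of 2.42 for C7-C1. In the ring I read a bond order of 1.41 for C9-C8, a bond order of 1.40 for C2-C9 and a bond order of 1.37 for C8-C3. The path runs in one stage, and along the path C2-C7 and C3-C1 change together. C2-C7 and C3-C1 are about equally far along at the transition state. The two forming bonds have made 34% of their change in bond order on average at the transition state. The blind forecast that the transition state would be central does not hold: this is an early transition state.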